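`O=[C:6]=[CH:8]F.COC(=O)OC[CH:1]=[O:2]>>COC(=O)OC[C@@H:1]1[C@H:8](F)[C:6](=O)[O:2]1`

`CC(C)[CH:8]=[C:6]=O.COC(=O)OC[CH:1]=[O:2]>>COC(=O)OC[C@@H:1]1[C@H:8](C(C)C)[C:6](=O)[O:2]1`

Read from left to right, both reactions drawn here are of one class: each is a [2+2] cycloaddition of a ketene with a carbonyl compound to a beta-lactone.

Same in the fluoro member and the isopropyl member: the carbonyl partner, `COC(=O)OC[CH:1]=[O:2]`, an aldehyde whose C1 carries a methylene group linked through oxygen to a methyl carbonate. C1 and O2 are its carbonyl carbon and carbonyl oxygen. The other partner is a ketene in each case, with C6 as the central carbon, holding its own oxygen, and C8 as the terminal carbon, holding one hydrogen and one further group. Two bonds form: C8-C1 and C6-O2. Nothing breaks outright. C8-C6 drops to a single bond, and C1-O2 drops to a single bond. The one change is the group on C8: a fluorine atom in the fluoro member, and in the isopropyl member an isopropyl group bound through its central carbon. That group stands directly on a reacting atom, one end of the new C8-C1 bond. The carbonate chain stays on C1 in both. Each product is a beta-lactone, a four-membered ring of three carbons and one oxygen. The ring runs C1, C8, C6, O2, and the ketene oxygen remains as the lactone carbonyl oxygen on C6.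

All barriers here come from one level, B3LYP-D3(BJ)/def2-SVP, in the gas phase; either member's barrier starts from the separated molecules; no lower barrier is named where the two lie within 1.0 kcal/mol; both kinds of energy are asked on one set of geometries, optimised at B3LYP-D3(BJ)/def2-SVP, with the harmonic frequencies from there; for the free energies every molecule counts as an ideal gas at 1 atm and 298.15 K; at the saddle point the two molecules move as one: of two molecules' translation and rotation only one molecule's is left, and the free energy counts that loss where the electronic energy does not.

For the fluoro member the barrier in electronic energy is 9.7 kcal/mol, for the isopropyl member it is 18.0 kcal/mol; between the two lies a gap of 8.3 kcal/mol, the fluoro member being the lower.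

In free energy, the fluoro member has a barrier of 23.6 kcal/mol and the isopropyl member one of 32.7 kcal/mol: the fluoro member has the lower one, by 9.1 kcal/mol.

The barriers move by +13.9 kcal/mol for the fluoro member and by +14.7 kcal/mol for the isopropyl member between electronic energy and free energy; the gap, the isopropyl member's barrier less the fluoro member's, goes from +8.3 kcal/mol to +9.1 kcal/mol: a move of 0.8 kcal/mol.

Among 461 counted pairs that 357 reactions of the class form, the median size of a barrier's move is 14.1 kcal/mol, that of a gap's move 0.3 kcal/mol; 0.8 kcal/mol or less holds for eight of ten gaps; the order that is called in electronic energy, in 338 pairs, stands in free energy in 325, is turned round in none and is too close to call in 13; this pair is one of those counted.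

With a further pair of the class in view, the gap in free energy is usually found within 0.8 kcal/mol of the gap in electronic energy; a single barrier is another matter: its median move, 14.1 kcal/mol, is at least twice the gap's, 0.3 kcal/mol; these numbers are on the change of the kind of energy alone, not on how true the harmonic treatment is.

The gap of this pair moves by 0.8 kcal/mol, which lies within the 0.8 kcal/mol of eight in ten; the order of the two holds, with the fluoro member the lower in electronic energy as in free energy.

How often such an estimate holds was counted on some computed cases of the class; for further cases it may hold less often.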